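What could the forecaster see? It could see the structures on both sides and which bonds change. What could it not see? Any number from the calculation. Here is the reaction as drawn: `Cc1n[nH]cc1-c1cc2nc([C@@H]3CCC(C)(C)[N@@H+:6]3[C@@:1](Oc3ccccc3)(OC(C)(C)C)[O-:3])[nH]c(=O)c2s1.c1[nH:5][c:9](=[O:4])ccc1>>CC(O[C@@:1]([OH:3])([N:6]1C(C)(CC[C@H]1c1nc2c(sc(c2)-c2c(C)n[nH]c2)c([nH]1)=O)C)Oc1ccccc1)(C)C.c1[n:5][c:9]([OH:4])ccc1`.

What happens here is a proton relay by way of 2-pyridone which converts a zwitterionic tetrahedral adduct into the neutral one.

What can you read off the drawing? In the substrate, N6 carries H6 and a positive charge, while O3 on C1 carries a negative charge. In the pyridone, H5 sits on the ring nitrogen N5, and O4 is the carbonyl oxygen on C9. Two bonds break, N6-H6 and N5-H5. Two bonds form, O3-H5 and H6-O4.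

So how would you reason from there? The forecaster reasoned that a charge-separated reactant should sit high in energy in the gas phase. It judged the alkoxide on C1 to be strongly basic and the ammonium N6 to be strongly acidic. The forecaster pictured the partners tightly paired in the reactant, with H5 drawn toward O3 and H6 leaning toward O4. It reasoned that the remaining cost is a small electronic rise, and that zero-point and thermal corrections should reduce it further. The forecaster expected a concerted but asynchronous transfer. It judged the alkoxide to be the stronger driving partner, so H5 should be largely on O3 at the saddle point. The forecaster pictured the pyridone then pulling H6 from N6. That proton should be in transit, so the H6-O4 distance should be the longer of the two.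

How high is the climb?

The neural network potential OrbMol v2 yielded structures and energies. Gas-phase free energy (low modes treated after Grimme, at 298 K and 1 atm) is meant, measured from the reactant-side minimum; at the start of the path the molecules form one complex.

For this step the calculation finds a barrier that comes to 3.6 kcal/mol. The blind guess of 3.0 kcal/mol for the barrier came out 0.6 kcal/mol too low. Beside that barrier stands a reaction energy of 0.4 kcal/mol between the minima at either end, with the products still together as one complex. The start is one located arrangement of the partners, in one conformer, which need not be the lowest.

Now turn to the geometry, and take the two bonds that break. On the reactant side you find N6-H6 measuring 1.05 Å at the path's reactant end and N5-H5 measuring 1.04 Å at the path's reactant end. The saddle point has N6-H6 measuring 1.11 Å in the transition state and N5-H5 measuring 1.37 Å in the transition structure. N5-H5 at the saddle, 1.37 Å, is longer than N6-H6, 1.11 Å.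

Wiberg bond orders are those of GFN2-xTB. How far has each bond come at the transition state? The two bonds that break show N6-H6 with a bond order of 0.68 in the transition state and N5-H5 with a bond order of 0.35. The two bonds that form show O3-H5 with a bond order of 0.51 and H6-O4 with a bond order of 0.21. What about the carbon-oxygen bonds? There you see C1-O3 with a bond order of 1.14 and O4-C9 with a bond order of 1.37.

What do the new bonds measure? Look at the product side, with O3-H5 at 0.99 Å at the end of the path and H6-O4 measuring 1.00 Å in the path's last minimum. Back at the transition state, the optimised structure has an O3-H5 length of 1.15 Å at the transition state. The forecast of 1.15 Å for O3-H5 was right to the printed digit. The other new bond remains, and there the calculation shows H6-O4 measuring 1.47 Å in the transition structure. The guess of 1.40 Å for H6-O4 ended up 0.07 Å too short. The potential was built to copy ωB97M-V with def2-TZVPD. The energy of the saddle point was lowered by three tenths of a kcal/mol, a shift fitted to DFT on like steps.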